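The nitrone `C/[N+:2]([O-:7])=[CH:3]/c1cccc(Cl)c1` bears a methyl group on N2 and a chlorophenyl ring on C3, and it is drawn with a formal positive charge on N2 and a formal negative charge on O7. C3 carries one hydrogen beside the ring and is doubly bonded to N2. The alkyne `C[C:5]#[C:4]C(F)(F)F` has two different ends: C5 bears a methyl group and C4 bears a trifluoromethyl group. The reacting ends of the nitrone are C3 and O7, and each of them can meet either alkyne carbon. Two orientations exist, and each path makes two new bonds in one step.

Path 1 is drawn as `C/[N+:2]([O-:7])=[CH:3]/c1cccc(Cl)c1.C[C:5]#[C:4]C(F)(F)F>>C[N:2]1[O:7][C:4](C(F)(F)F)=[C:5](C)[C@H:3]1c1cccc(Cl)c1`. In this path C3-C5 forms and O7-C4 forms. Its product has the trifluoromethyl group on the ring carbon bound to O7 and the methyl group on the ring carbon bound to C3. Path 2 is drawn as `C/[N+:2]([O-:7])=[CH:3]/c1cccc(Cl)c1.C[C:5]#[C:4]C(F)(F)F>>C[N:2]1[O:7][C:5](C)=[C:4](C(F)(F)F)[C@H:3]1c1cccc(Cl)c1`. Here C3-C4 forms and O7-C5 forms. Its product has the trifluoromethyl group on the ring carbon bound to C3 and the methyl group on the ring carbon bound to O7. Each product is a five-membered ring of N2, O7, C3, C4 and C5. In both products C3-N2 drops to a single bond, and the triple bond between C4 and C5 drops to a double bond.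

From the structures alone, the alkyne would be the place to begin. The forecaster reasoned that the trifluoromethyl group would pull electron density from the triple bond. It reasoned that C5 would then be the more electrophilic carbon and C4 the more nucleophilic one. The nitrone was thought to be a nucleophilic dipole with O7 as its most electron-rich end. The aryl group should make C3 less nucleophilic. The forecaster argued that the filled orbital of the nitrone should pair with the empty orbital of the alkyne. That pairing would put O7 on C5 and C3 on C4, the bonding sense of path 2. Path 1 would keep the trifluoromethyl group away from the aryl-bearing C3. The forecaster judged that this preference would be weak for a linear alkyne, and that electronic matching should dominate. The forecaster expected that path 2 would have the lower barrier, and that the margin would reflect the weaker opposing preference of path 1.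

Energies are given in electronic energy at ωB97M-V/def2-TZVP//B3LYP-D3(BJ)/def2-SVP in the gas phase and a barrier is counted from the separated molecules, unless something else is named. Now the two barriers. The blind forecast that path 2 would have the lower barrier holds: the barrier in electronic energy above the separated molecules at ωB97M-V/def2-TZVP//B3LYP-D3(BJ)/def2-SVP in the gas phase on path 1, 13.1 kcal/mol, is higher than that on path 2, 9.7 kcal/mol. The blind forecast of 1.5 kcal/mol for the gap by which path 2 would lie below the other, both barriers taken in electronic energy above the separated molecules at ωB97M-V/def2-TZVP//B3LYP-D3(BJ)/def2-SVP in the gas phase, came out 1.9 kcal/mol too small, which counts as a hit. Path 2 is favoured over path 1, of the paths computed: the barrier in electronic energy above the separated molecules at ωB97M-V/def2-TZVP//B3LYP-D3(BJ)/def2-SVP in the gas phase of path 2 lies 3.4 kcal/mol below that of path 1.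

The next question concerns the two saddle points themselves, where the reacting atoms form a ring of five atoms. For this comparison, the charges are IAO charges and the bond orders are of Wiberg's kind, in the IAO basis, at B3LYP-D3(BJ)/def2-SVP. The transition state is early in both paths. The two paths are about the same in the mean share of their change in bond order that the two forming bonds have made, the charge on C3 and the synchronicity, all at the transition state. Now the nitrone oxygen. The charge on O7 at the transition state of path 2, -0.43 e, is more negative than that at the transition state of path 1, -0.40 e. On the alkyne side, the two carbons carry a charge of -0.04 e on C5 at the transition state of path 1 and a charge of -0.07 e on C4. The rival saddle point has a charge of -0.20 e on C4 at the transition state of path 2 and a charge of 0.09 e on C5.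

Beyond the saddle points lie the two rings. The reaction energy in electronic energy between the separate, relaxed molecules of the two sides at ωB97M-V/def2-TZVP//B3LYP-D3(BJ)/def2-SVP in the gas phase on path 1, -46.6 kcal/mol, is higher than that on path 2, -53.5 kcal/mol. One further comparison concerns the barriers themselves. The barrier in electronic energy above the separated molecules at B3LYP-D3(BJ)/def2-SVP in the gas phase on path 2, 5.6 kcal/mol, is lower than that on path 1, 9.1 kcal/mol.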